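`C=C[N:5]=[N+:2]=[N-:6].FC(F)(F)C[C:3]#[CH:4]>>C=C[n:5]1[n:2][n:6][cH:4][c:3]1CC(F)(F)F`

`C=C[N:5]=[N+:2]=[N-:6].CC(=O)N(C)C[C:3]#[CH:4]>>C=C[n:5]1[n:2][n:6][cH:4][c:3]1CN(C)C(C)=O`

Read from left to right, both reactions drawn here are of one class: each is a 1,3-dipolar cycloaddition of an azide to an alkyne.

Both reactions share one azide partner, vinyl azide, in which a vinyl group stands on N5, N2 is the central nitrogen and N6 the terminal one. Both alkynes are terminal: C4 carries a hydrogen atom and C3 carries a methylene carbon. In the trifluoromethyl member and in the acetyl(methyl)amino member alike, two bonds form, N5-C3 and N6-C4, and no bond is drawn as breaking. The one group that differs stands on the methylene carbon. In the trifluoromethyl member it is a trifluoromethyl group, bound through its carbon; in the acetyl(methyl)amino member it is an amide nitrogen bearing a methyl group and an acetyl group. This group sits on neither reacting carbon: it is attached to the methylene carbon, which is itself bonded to C3, an atom that gains a bond. Each product contains a five-membered triazole ring of three nitrogen atoms and two carbon atoms. In that ring N5 keeps the vinyl group, C3 keeps the methylene carbon with its group, and C4 keeps its hydrogen atom.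

A gap is called only where it is larger than 1.0 kcal/mol; all barriers here are electronic energies from one level, B3LYP-D3(BJ)/def2-SVP; each structure is the one optimised in the gas phase, with the solvent model added by a single-point calculation; a barrier means, for both members, the height above the separated molecules. The trifluoromethyl member's barrier stands at 13.9 kcal/mol and the acetyl(methyl)amino member's at 10.1 kcal/mol in the gas phase, a gap of 3.8 kcal/mol with the acetyl(methyl)amino member as the lower. The barriers in a conductor-like polarizable continuum model of toluene are 14.8 kcal/mol for the trifluoromethyl member and 11.6 kcal/mol for the acetyl(methyl)amino member: the two lie 3.2 kcal/mol apart, and the acetyl(methyl)amino member has the lower barrier. The barriers move by +0.9 kcal/mol for the trifluoromethyl member and by +1.5 kcal/mol for the acetyl(methyl)amino member between the gas phase and the conductor-like model of toluene; the acetyl(methyl)amino member's barrier less the trifluoromethyl member's makes a gap of -3.8 kcal/mol before the change and of -3.2 kcal/mol after, a move of 0.6 kcal/mol. For the 420 pairs counted in this class, which 327 reactions make up, a single barrier moves by a median of 1.2 kcal/mol, the gap of a pair by a median of 0.2 kcal/mol, signs left aside; eight of ten gaps stay within 0.5 kcal/mol; 226 of the pairs have a gap that is called in the gas phase: in the conductor-like model of toluene the order is kept in 201 of these, turned round in none and too close to call in 25; this pair is among those counted. When a further pair of the class is taken up, the gap in the gas phase carries over to the conductor-like model of toluene as it is, within 0.5 kcal/mol in eight cases of ten; a single barrier is another matter: its median move, 1.2 kcal/mol, is at least twice the gap's, 0.2 kcal/mol; none of these numbers says how accurate the continuum model is. Worked on this pair: a move of 0.6 kcal/mol, beyond the allowance of 0.5 kcal/mol; the order of the two holds, with the acetyl(methyl)amino member the lower in the gas phase as in the conductor-like model of toluene.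

How often such an estimate holds was counted on some computed cases of the class; for further cases it may hold less often.

On the same geometries the more reliable ωB97M-V/def2-TZVP gives gas-phase barriers of 20.2 kcal/mol for the trifluoromethyl member and 17.3 kcal/mol for the acetyl(methyl)amino member.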